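How far have the new bonds come at the top of the climb when these two small molecules meet, and what does that climb cost?

The step as drawn is `[CH:9]#[N+:4][CH2-:8].CC(=O)OCC/[CH:6]=[N:2]/C>>CC(=O)OCC[C@H:6]1[CH:9]=[N:4][CH2:8][N:2]1C`. As drawn, from left to right, this step is a 1,3-dipolar cycloaddition of a nitrile ylide to an imine. Partner A is `[CH:9]#[N+:4][CH2-:8]`, which bears N4, C8 and C9, and partner B is `C/[N:2]=[CH:6]/CCOC(C)=O`, which bears N2 and C6.

Start with the drawing. Two bonds form, C9-C6 and C8-N2, and the product holds a five-membered ring. As drawn, no bond breaks. In partner A, C9 carries one hydrogen, C8 is a methylene end with the formal negative charge, and N4 between them has the formal positive charge. The carbon-nitrogen triple bond of partner A ends up as a double bond in the ring. In partner B, C6 is the imine carbon and carries a chain of two methylene groups ending in the acetate ester, while N2 carries the methyl group. C6-N2 drops to a single bond. The drawing leaves several things open. How close are the reacting atoms at the saddle point? How much bonding has been done by then? What does it cost to bend each partner into shape?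

Distance comes first. The saddle point has 2.27 Å for C9-C6 and 2.33 Å for C8-N2 at the transition state. The finished ring has C9-C6 measuring 1.52 Å at the product end of the path and C8-N2 measuring 1.46 Å.

Next, how much bonding do those distances carry? Here, by bond order is meant the Wiberg bond order in the IAO basis, by charge the IAO charge, at B3LYP-D3(BJ)/def2-SVP. The optimised structure has a bond order of 0.31 for C9-C6 at the transition state and a bond order of 0.25 for C8-N2. The two forming bonds have made 28% of their change in bond order on average. The two partners' own bonds are in motion as well, with a bond order of 1.63 for C6-N2 and a bond order of 1.50 for N4-C8. The saddle point is early. Along the path the bonds change in one stage, with a synchronicity of 0.89 at the transition state.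

Now the price. What follows is electronic energy with zero-point energy at ωB97M-V/def2-TZVP on geometries from B3LYP-D3(BJ)/def2-SVP in the gas phase, with each barrier counted from the complex of the two partners, wherever nothing else is named. For this step the calculation gives a barrier that comes to 14.0 kcal/mol in electronic energy with zero-point energy above the complex of the two partners at ωB97M-V/def2-TZVP//B3LYP-D3(BJ)/def2-SVP in the gas phase.

What goes into that climb, partner by partner? The electronic distortion energy of partner A at B3LYP-D3(BJ)/def2-SVP in the gas phase, 13.6 kcal/mol, is larger than that of partner B, 7.5 kcal/mol. The 13.6 kcal/mol of electronic energy to distort partner A, the 7.5 kcal/mol of electronic energy to distort partner B and the electronic interaction energy of -16.2 kcal/mol between them add up to the barrier of 4.9 kcal/mol in electronic energy above the separated molecules at B3LYP-D3(BJ)/def2-SVP in the gas phase.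

Which partner's filled orbital sits closer to the other's empty one? The gap from the HOMO of partner B to the LUMO of partner A at B3LYP-D3(BJ)/def2-SVP, 6.5 eV, is larger than the gap from the HOMO of partner A to the LUMO of partner B at B3LYP-D3(BJ)/def2-SVP, 5.7 eV. And what happens to the charge at the two ends of the new bond between C8 and N2? On the carbon end, the calculation has C8 with a charge of -0.30 e at the reactant end of the path and C8 with a charge of -0.16 e at the transition state. On the nitrogen end, it has N2 with a charge of -0.28 e at the reactant end of the path and N2 with a charge of -0.33 e at the transition state.

Where does the step end once the ring is closed? The path finishes with a reaction energy of -54.1 kcal/mol in electronic energy with zero-point energy between the minima at the two ends of the path at ωB97M-V/def2-TZVP//B3LYP-D3(BJ)/def2-SVP in the gas phase.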